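I take the step as drawn: `C=[CH:6]C.N[NH:2][CH:5]=O>>C=[C:6](C)[NH:2]N.O=[CH2:5]`. The forecaster's first thought was that the vinylic bond C6-H6 would be among the strongest a hydrocarbon could offer. I pin down the players next. Partner A is `C=[CH:6]C`, which bears C6 and H6, and partner B is `N[NH:2][CH:5]=O`, which bears N2 and C5. I read the changes off the two sides. H6-C5 forms. C6-N2 forms. C6-H6 breaks. N2-C5 breaks. That makes two bonds formed and two broken. C6 keeps its methyl group and its double bond. N2 keeps its neighbouring nitrogen. C5 keeps its oxygen and leaves in the small carbonyl molecule on the right. The reacting atoms form a ring of four atoms at the transition state, with H6 between C6 and C5 and with N2 between C5 and C6. I commit to that frame and go back to the forecaster.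

The forecaster reasoned that N2-C5 should be strong as well. It thought of an amide-type bond that would be reinforced by the nitrogen lone pair reaching into the carbonyl group. The forecaster judged that the new aldehyde carbon-hydrogen bond and the new carbon-nitrogen bond would each be weaker than the bonds given up. So the forecaster expected the step to be clearly endothermic. The forecaster thought a four-atom cycle with a hydrogen in transit between two carbons would be cramped and would suffer an orbital mismatch. It expected only weak help from the methyl group, and it expected only mild help from the nitrogen next to N2. From these costs the forecaster inferred one figure for the barrier. The forecaster concluded that the transition state should resemble the products and should be late. It expected C6-H6 to be stretched at the saddle point. It expected H6-C5 to be short already. It expected the carbon-nitrogen exchange to be advanced too.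

Now I turn to the calculation, and energy comes first. What follows is electronic energy at M06-2X/def2-TZVP on geometries from B3LYP-D3(BJ)/def2-SVP in the gas phase wherever nothing else is named, with each barrier counted from the complex of the two partners. The height is my next question. The barrier in electronic energy above the complex of the two partners in the gas phase, always with the saddle point and the minima on both sides as optimised at B3LYP-D3(BJ)/def2-SVP, comes to 84.2 kcal/mol at B3LYP-D3(BJ)/def2-SVP, 87.4 kcal/mol at ωB97M-V/def2-TZVP and 86.9 kcal/mol at M06-2X/def2-TZVP. The blind forecast of 75.0 kcal/mol for the barrier in electronic energy above the complex of the two partners at M06-2X/def2-TZVP//B3LYP-D3(BJ)/def2-SVP in the gas phase was 11.9 kcal/mol too low. I note the far end of the path too. Next comes a reaction energy in electronic energy between the minima at the two ends of the path at M06-2X/def2-TZVP//B3LYP-D3(BJ)/def2-SVP in the gas phase that comes to 16.2 kcal/mol.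

I want to know where the cost sits. The electronic distortion energy of partner B at B3LYP-D3(BJ)/def2-SVP in the gas phase, 23.8 kcal/mol, is smaller than that of partner A, 51.2 kcal/mol. Beside them stands an electronic interaction energy of 3.4 kcal/mol between the two distorted partners at the transition state at B3LYP-D3(BJ)/def2-SVP in the gas phase. I check the frontier orbitals as well. The gap from the HOMO of partner A to the LUMO of partner B at B3LYP-D3(BJ)/def2-SVP, 7.5 eV, and the gap from the HOMO of partner B to the LUMO of partner A at B3LYP-D3(BJ)/def2-SVP, 7.6 eV, are about the same.

Geometry now, one bond at a time. I begin at the carbon that gives up its hydrogen. Here I find a C6-H6 distance of 1.10 Å at the reactant end of the path, then a C6-H6 distance of 1.26 Å at the transition state. The forecast of 1.42 Å for C6-H6 was 0.16 Å too long. I follow the hydrogen across to its new partner. The optimised structure has an H6-C5 distance of 1.63 Å. The forecast of 1.38 Å for H6-C5 was 0.25 Å too short. On the product side I read an H6-C5 distance of 1.12 Å at the product end of the path. That leaves the nitrogen. The saddle point carries a C6-N2 distance of 1.56 Å at the transition state, and the bond to the carbonyl carbon stands at an N2-C5 distance of 1.59 Å. I write down the two reference ends for these: a C6-N2 distance of 1.40 Å at the product end of the path and an N2-C5 distance of 1.36 Å at the reactant end of the path.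

Lengths alone leave me short of a measure of progress. By bond order is meant the Wiberg bond order in the IAO basis, by charge the IAO charge, at B3LYP-D3(BJ)/def2-SVP. I compare the bonds in pairs. The bond order of H6-C5 at the transition state, 0.25, is smaller than that of C6-N2, 0.80. The bond order of C6-H6 at the transition state, 0.60, is smaller than that of N2-C5, 0.75. On charge, partner B has given up 0.20 e of charge at the transition state, and partner A has taken up 0.20 e of charge at the transition state. I turn to the course of the path. The path has a single stage. Along the path C6-H6 and H6-C5 change together. Along the path H6-C5 lags behind C6-N2. I put each bond on the scale from start to finish. C6-N2 has made 72% of its change in bond order at the transition state, and N2-C5 has made 42% of its change in bond order. C6-H6 has made 36% of its change in bond order, and H6-C5 has made 27% of its change in bond order. On average the four forming and breaking bonds stand at 44% of their change in bond order. The blind forecast that the transition state would be late does not hold: the saddle point is central.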